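Two bonds have to break in `C[n:3]1[n:1][n:6][c:8](-c2ccc(Br)cc2)[n:5]1>>C[N-:3][N+:5]#[C:8]c1ccc(Br)cc1.[N:1]#[N:6]`: C8-N6 and N3-N1, and no pair of atoms that starts apart ends up joined. The step drawn here, read from left to right, is a loss of dinitrogen from a 2-substituted tetrazole to a nitrile imine. The reactant is a five-membered ring of four nitrogens and one carbon, running N3, N1, N6, C8, N5 and back to N3. N3 carries a methyl group. C8 carries a phenyl ring with a bromine at the position opposite C8. N1 and N6 bear no substituent. Breaking C8-N6 and N3-N1 cuts the N1-N6 unit out of the ring, and it leaves as dinitrogen, drawn with a triple bond between N1 and N6. The other product is an open chain: the methyl group on N3, then N5, then C8 with its aryl group. In that chain N3 is drawn with a negative formal charge and N5 with a positive one, and C8-N5 is drawn as a triple bond. C8 has two neighbours in the product, N5 and the aryl carbon, where the reactant gives it three. N3 also has two neighbours, its methyl carbon and N5, down from three in the reactant. Barriers are told in electronic energy, at B3LYP-D3(BJ)/def2-SVP; barriers are heights above the reactant at its lowest located minimum; the geometries are those optimised in the gas phase, and a solvent model enters by single-point energies on them. This step's barrier is 47.5 kcal/mol in a conductor-like polarizable continuum model of acetonitrile and 48.7 kcal/mol in the SMD (solvation model based on density) continuum model of acetonitrile; the shift with the change of model is +1.2 kcal/mol. In the class as counted, 274 steps, the barrier shifts by a median of +1.1 kcal/mol, in eight of ten steps by +0.7 kcal/mol to +1.3 kcal/mol; this step is one of the counted; it lies within that span. Where a further step of this class comes in, to get the barrier in the SMD model of acetonitrile, add 1.1 kcal/mol to the one in the conductor-like model of acetonitrile, the margin being 0.4 kcal/mol, the farthest that the span runs from its median; no error of a continuum model is in that margin, only the spread of the shift. For the step at hand, 47.5 kcal/mol plus 1.1 kcal/mol gives 48.6 kcal/mol, while the SMD model of acetonitrile gives 48.7 kcal/mol; the two lie 0.1 kcal/mol apart, inside the margin; had nothing been added, 1.2 kcal/mol would lie between the two.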